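Notes to self on this fragmentation. Start from the drawing: `[H]/N=[CH:6]\[CH:1]=[C:8](\C)[O:4]C`. C6 is the imine carbon, double-bonded to a nitrogen that carries one hydrogen, and it is attached to C1. C1 is a vinylic carbon with one hydrogen, double-bonded to C8. C8 carries a methyl group and the methoxy oxygen O4, which has a methyl group of its own.

The products are `[H]/N=[CH:6]\[O:4]C` and `C[C:8]#[CH:1]`. Reading across: C6-O4 forms. C1-C6 breaks and C8-O4 breaks. C8-C1 is drawn double in the reactant and triple in the alkyne product. So the methoxy group ends up on the imine carbon, and the carbons C1 and C8 leave as propyne with the methyl group still on C8. At the saddle point the reacting atoms C6, C1, C8 and O4 form a ring of four atoms.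

The geometries of the saddle point and of the minima on both sides come from B3LYP-D3(BJ)/def2-SVP; every other level named below is a single point on those structures.

Questions to keep open. How high is the barrier for a step that breaks two bonds and makes one through that four-atom ring? What does each of the other levels give for it? How does the energy of the product end sit against the reactant end?

Convention before any number: barriers are counted from the minimum at the reactant end of the path; unless something else is named they are given in electronic energy, in the gas phase, at B3LYP-D3(BJ)/def2-SVP.

Barriers, one level after another: keeping the structures of the saddle point and of the minima on both sides as B3LYP-D3(BJ)/def2-SVP gave them, the barrier in electronic energy above the minimum at the reactant end of the path in the gas phase is 89.8 kcal/mol at B3LYP-D3(BJ)/def2-SVP, 89.0 kcal/mol at B3LYP/def2-SVP, 92.3 kcal/mol at M06-2X/def2-TZVP and 90.6 kcal/mol at ωB97M-V/def2-TZVP.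

Reaction energies next, same order. The geometry's own level yields a reaction energy of 31.3 kcal/mol in electronic energy between the minima at the two ends of the path at B3LYP-D3(BJ)/def2-SVP in the gas phase. Leaving out the dispersion term, I get a reaction energy of 29.2 kcal/mol in electronic energy between the minima at the two ends of the path at B3LYP/def2-SVP//B3LYP-D3(BJ)/def2-SVP in the gas phase. The third entry is a reaction energy of 26.6 kcal/mol in electronic energy between the minima at the two ends of the path at M06-2X/def2-TZVP//B3LYP-D3(BJ)/def2-SVP in the gas phase. The fourth is a reaction energy of 27.3 kcal/mol in electronic energy between the minima at the two ends of the path at ωB97M-V/def2-TZVP//B3LYP-D3(BJ)/def2-SVP in the gas phase.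

Now the shifts of the barrier, each taken against the level of the geometries. Set against B3LYP-D3(BJ)/def2-SVP, B3LYP/def2-SVP//B3LYP-D3(BJ)/def2-SVP moves the barrier, counted from the minimum at the reactant end of the path, by 0.7 kcal/mol, which counts as about the same, both in electronic energy in the gas phase. Set against B3LYP-D3(BJ)/def2-SVP, M06-2X/def2-TZVP//B3LYP-D3(BJ)/def2-SVP raises the barrier, counted from the minimum at the reactant end of the path, by 2.6 kcal/mol, both in electronic energy in the gas phase. Set against B3LYP-D3(BJ)/def2-SVP, ωB97M-V/def2-TZVP//B3LYP-D3(BJ)/def2-SVP moves the barrier, counted from the minimum at the reactant end of the path, by 0.8 kcal/mol, which counts as about the same, both in electronic energy in the gas phase.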